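`N#CCC[C:6](CCC#N)=[O+:5][O-:7].C[OH:8]`

Which groups sit at the reacting atoms? Two like chains, each of two methylene groups ending in a cyano group, stand on C6 of `N#CCC[C:6](CCC#N)=[O+:5][O-:7]`, and a methyl group stands on O8 of `C[OH:8]`. The right side of the drawing holds one molecule, `C[O:8][C:6](CCC#N)(CCC#N)[O:5][OH:7]`.

As drawn, from left to right, this step is an addition of the O-H bond of a single water or alcohol molecule across a carbonyl oxide, computed in the gas phase.

What are the molecules on the left? One is the carbonyl oxide: C6 carries a double bond to O5, O5 bears a formal positive charge, and the end atom O7 bears a formal negative charge. The other is methanol, and its O8 carries H8.

What is the molecule on the right? It is neutral, with no formal charge on any oxygen. C6 now has four neighbours. A chain runs from C6 through O5 and O7 to H8, and this is a hydroperoxide group. O8 and its methyl group form a methoxy group on C6.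

Which bonds differ between the two sides? Two bonds are new: C6-O8 joins the carbon of the carbonyl oxide to the oxygen of methanol, and O7-H8 gives the end oxygen a hydrogen. One bond is gone, O8-H8. C6-O5 drops to a single bond.

The class is one in which two molecules become one; a single level serves throughout, B3LYP-D3(BJ)/def2-SVP in the gas phase, for geometries and harmonic frequencies too; both reaction energies are differences between the separate, relaxed molecules of the two sides, product side less reactant side; free energies are for ideal gases at 298.15 K, each species at 1 atm. For this step the calculation gives a reaction energy of -44.8 kcal/mol in electronic energy and of -28.9 kcal/mol in free energy: its correction is +15.9 kcal/mol. The entropy term alone comes to +13.2 kcal/mol: the product is one molecule where two moved and turned freely, and that motion is now vibration; beside the entropy term stands +2.7 kcal/mol of zero-point energy and thermal enthalpy. Over all 22,021 computed steps in which two molecules become one, whatever their class, none larger than 28 non-hydrogen atoms, the median of the corrections is +18.1 kcal/mol and four in five fall between +16.1 kcal/mol and +19.7 kcal/mol; so a step of no known class is estimated by its electronic reaction energy plus 18.1 kcal/mol, with 2.0 kcal/mol as the margin. That margin comes from the classes counted, most of them cycloadditions, and does not hold for every class: many steps that join two molecules add only about 15 kcal/mol. Counting this class alone, 95 steps give a median correction of +15.4 kcal/mol, four in five between +13.6 kcal/mol and +16.6 kcal/mol; this step's own correction lies inside that range. For a further step of the class: add 15.4 kcal/mol to its electronic reaction energy to obtain the one in free energy; margin 1.8 kcal/mol, as far as that range reaches from the median; such a margin covers the correction alone and says nothing of how accurate either reaction energy is. On this step, by the count of molecules alone, -44.8 kcal/mol plus 18.1 kcal/mol gives -26.7 kcal/mol, 2.2 kcal/mol from the computed -28.9 kcal/mol: outside the count's margin of 2.0 kcal/mol. By the class's rule the estimate is -44.8 kcal/mol plus 15.4 kcal/mol, or -29.4 kcal/mol: a gap of 0.5 kcal/mol to the computed -28.9 kcal/mol, inside that rule's margin of 1.8 kcal/mol; on this step the class's rule is the closer of the two.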